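`COC(=O)C[C:2]#[C:5][CH2:8][O:1][C:7](C)=[CH2:4]>>COC(=O)C[C:2]([CH2:4][C:7](C)=[O:1])=[C:5]=[CH2:8]`

`C[Si](C)(C)C[C:2]#[C:5][CH2:8][O:1][C:7](C)=[CH2:4]>>C[Si](C)(C)C[C:2]([CH2:4][C:7](C)=[O:1])=[C:5]=[CH2:8]`

As drawn, from left to right, either reaction is a propargyl Claisen-type [3,3]-sigmatropic rearrangement to an allene.

One change separates the two structures: the group on C2. A methylene stands between C2 and the ester group in the (methoxycarbonyl)methyl member, and between C2 and the trimethylsilyl group in the (trimethylsilyl)methyl member. C2 is an alkyne carbon that takes on a new bond in the reaction, which puts the varied group right on a reacting atom. The rest of the reactant is the same in both members. Each is an ether: O1 joins C7 to the methylene carbon C8. C7 carries a methyl group and is double-bonded to the terminal methylene C4, and C8 is attached to the alkyne carbon C5.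

In both reactions C4-C2 forms and O1-C8 breaks, and the reacting atoms O1, C7, C4, C2, C5 and C8 form a ring of six atoms. C7-O1 rises to a double bond and C4-C7 drops to a single bond. C8-C5 rises to a double bond, and C5-C2, triple in the reactant, is a double bond in the product. Each product is an allene running C2, C5, C8, with C8 as its terminal methylene. C2 carries the varied group and C4, now a methylene attached to the ketone carbon C7.

A gap is called only where it is larger than 1.0 kcal/mol; the geometries come from the gas phase for both media; the kind of energy and the level stay the same throughout: electronic energy, at B3LYP-D3(BJ)/def2-SVP; either member's barrier starts from the reactant at its lowest located minimum.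

For the (methoxycarbonyl)methyl member the barrier in the gas phase is 25.3 kcal/mol, for the (trimethylsilyl)methyl member it is 27.8 kcal/mol; the gap is 2.5 kcal/mol, and the lower barrier is the (methoxycarbonyl)methyl member's.

In a conductor-like polarizable continuum model of toluene one finds a barrier of 25.8 kcal/mol for the (methoxycarbonyl)methyl member and of 27.7 kcal/mol for the (trimethylsilyl)methyl member: the (methoxycarbonyl)methyl member has the lower barrier, by 1.9 kcal/mol.

The (methoxycarbonyl)methyl member's barrier moves by +0.5 kcal/mol from the gas phase to the conductor-like model of toluene, the (trimethylsilyl)methyl member's by -0.1 kcal/mol; the gap between the two, counted as the (trimethylsilyl)methyl member's barrier less the (methoxycarbonyl)methyl member's, changes from +2.5 kcal/mol to +1.9 kcal/mol, by 0.6 kcal/mol.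

Among 100 counted pairs that 73 reactions of the class form, 0.2 kcal/mol is the median size of a barrier's move and 0.2 kcal/mol that of a gap's; eight of ten gaps move by 0.4 kcal/mol or less; the order that is called in the gas phase, in 77 pairs, stands in the conductor-like model of toluene in 77, is turned round in none and is too close to call in none; the class's count takes in this pair too.

As for a further pair of this class, the gap in the gas phase carries over to the conductor-like model of toluene as it is, within 0.4 kcal/mol in eight cases of ten; a single barrier moves no further here than a gap: 0.2 kcal/mol in the median against 0.2 kcal/mol; these numbers are on the change of medium alone, not on how true the continuum model is.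

For this pair the gap's move is 0.6 kcal/mol: beyond the 0.4 kcal/mol that covers eight cases of ten; and the order stands: the lower barrier is the (methoxycarbonyl)methyl member's in the gas phase and in the conductor-like model of toluene.

How often such an estimate holds was counted on some computed cases of the class; for further cases it may hold less often.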